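Exam question: for the step `C[N-:2][N+:3]#[C:4]C(F)(F)F.C[C:1](CC(F)F)=[O:8]>>C[N:2]1[N:3]=[C:4](C(F)(F)F)[O:8][C@@:1]1(C)CC(F)F`, which bonds change, where does the transition state lie, and how high is the barrier?

Answer. C4-O8 and N2-C1 have to be made; these are the two bonds that form in this step. O8-C1 drops to a single bond. C4-N3 is drawn as a triple bond on the reactant side and as a double bond on the product side.

One reactant, `C[N-:2][N+:3]#[C:4]C(F)(F)F`, is a chain of N2, N3 and C4: N2 carries a methyl group and the formal negative charge, N3 carries the formal positive charge, and C4 carries the trifluoromethyl group. The other reactant, `C[C:1](=[O:8])CC(F)F`, is a ketone: C1 carries a methyl group and a difluoroethyl arm and is double-bonded to O8. The two ends of the chain each bond to one atom of the carbonyl group, C4 to O8 and N2 to C1. The product, `C[N:2]1[N:3]=[C:4](C(F)(F)F)[O:8][C@@:1]1(C)CC(F)F`, holds a five-membered ring of N2, N3, C4, O8 and C1. In it, C4 keeps the trifluoromethyl group, N2 keeps its methyl group, and N3 stands between them with no substituent. The product carries no formal charges.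

As drawn, from left to right, this step is a 1,3-dipolar cycloaddition of a nitrile imine to a carbonyl group.

For the numbers that come now, what follows is electronic energy at B3LYP-D3(BJ)/def2-SVP in the gas phase, with each barrier counted from the complex of the two partners, wherever nothing else is named. By bond order is meant the Wiberg bond order in the IAO basis.

The atoms to look at are the two pairs that have to join, C4 with O8 and N2 with C1. In the calculation, 3% of the way along the stretch of the path in which the bonds change, the electronic energy at B3LYP-D3(BJ)/def2-SVP in the gas phase lies 4.8 kcal/mol above the complex of the two partners; C4-O8 measures 2.48 Å (bond order 0.04), N2-C1 measures 2.50 Å (0.08).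

Where does the transition state lie? The transition state comes at 41% of the stretch of the path in which the bonds change.

How high is the barrier at that saddle point? The climb comes out as a 9.9 kcal/mol barrier above the complex of the two partners, in electronic energy at B3LYP-D3(BJ)/def2-SVP in the gas phase. Beside it stands a 12.4 kcal/mol barrier above the complex of the two partners, in electronic energy at ωB97M-V/def2-TZVP//B3LYP-D3(BJ)/def2-SVP in the gas phase.

Is the transition state early or late? Early or late is judged here by the bond orders: on average the two forming bonds have come 27% of their way at the transition state (early under 40%, late over 60%), which makes it early; the place on the way, in per cent of the stretch, is a second measure. The path has a single stage.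

On the product side of the saddle point, C4-O8 and N2-C1 are again the bonds to read. Along the computed path, 96% of the way along the stretch of the path in which the bonds change, the electronic energy at B3LYP-D3(BJ)/def2-SVP in the gas phase lies 28.6 kcal/mol below the complex of the two partners; C4-O8 measures 1.42 Å (bond order 0.96), N2-C1 measures 1.60 Å (0.88).

From the point at 96% of that stretch the energy has 15.0 kcal/mol yet to fall to the minimum at the product end of the path. For the step as a whole, the calculation finds a -43.6 kcal/mol reaction energy between the minima at the two ends of the path, in electronic energy at B3LYP-D3(BJ)/def2-SVP in the gas phase.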